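On seeing the structures, the forecaster thought of one reactant pushing itself into a saturated carbon-hydrogen bond of the other. The two reactants are `C=[C-:3]/[NH+:1]=[C:8](\C)O` and propane, `C[CH2:9]C`, and the single product is `C=[C:3]([NH:1][CH:8](C)O)[CH:9](C)C`. As drawn, the first reactant carries a formal negative charge on C3 and a formal positive charge on N1, with C8 double-bonded to N1 and bearing a methyl and a hydroxyl group. Set against the product, three bonds differ: C9-C3 forms, C8-H9 forms, and C9-H9 breaks. The reacting atoms C3, N1, C8, H9 and C9 make a ring of five at the saddle point.

The forecaster reasoned that C8 would pull H9 over as a hydride while C3 would attack C9. It thought the hydroxyl group on C8 should temper the appetite of that carbon for H9. The forecaster argued that the two methyl groups on C9 should ease the hydrogen transfer, and that they should support the positive charge it expected to build on C9. Against that, the forecaster judged the carbon-hydrogen bond of propane to be strong and unactivated, so it expected a considerable price for distorting propane. The charged reactant was thought to lie high in energy, and the neutral product was expected to lie well beneath it. On the geometry, the forecaster pictured H9 stretched away from C9 and only partly bonded to C8. It expected the carbon-carbon contact to be long, since it thought the hydrogen transfer would run ahead of carbon-carbon bonding. Its committed guess for the transition state as a whole was a central one.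

Now the calculation, geometry to begin with. The saddle point shows C9-C3 at 2.58 Å and C8-H9 at 1.34 Å and C9-H9 at 1.38 Å at the transition state. A word on terms for what comes next: by bond order is meant the Wiberg bond order in the IAO basis, by charge the IAO charge, at B3LYP-D3(BJ)/def2-SVP on the data set's geometries. The hydrogen sits between its two carbons with a C8-H9 bond order of 0.45 at the transition state and a C9-H9 bond order of 0.47. For the carbon-carbon contact the calculation gives a C9-C3 bond order of 0.29. On how far each forming bond has come: C8-H9 has made 50% of its change in bond order, and C9-C3 has made 30% of its change in bond order. Over all three, on average the three forming and breaking bonds stand at 43% of their change in bond order. The charges at the two carbons that exchange the hydrogen come out as C9 with a charge of -0.17 e and C8 with a charge of 0.22 e.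

Next the energies, and their convention: barriers are counted from the separate reactants, each as the data set optimised it on its own; unless something else is named they are given in electronic energy, in the gas phase, at B3LYP-D3/TZVP. The energies are the RGD1 data set's own, at B3LYP-D3/TZVP; the set assigned the saddle point to this reaction with a trained classifier and reports no path followed from it at a DFT level; bond orders and charges are ours, at B3LYP-D3(BJ)/def2-SVP on the data set's geometries. For the climb the calculation gives a barrier in electronic energy at B3LYP-D3/TZVP in the gas phase (above the separate reactants, each as the data set optimised it on its own) that comes to 35.6 kcal/mol. Between the two sides it gives a reaction energy of -65.8 kcal/mol in electronic energy at B3LYP-D3/TZVP in the gas phase (between the molecules of the two sides, each as the data set optimised it on its own). For the way back it gives a 101.4 kcal/mol reverse barrier in electronic energy at B3LYP-D3/TZVP in the gas phase (above the product as the data set optimised it on its own).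

That leaves the verdicts, item by item. On the barrier: the blind forecast of 32.0 kcal/mol for the barrier in electronic energy at B3LYP-D3/TZVP in the gas phase (above the separate reactants, each as the data set optimised it on its own) came out 3.6 kcal/mol too low. On the carbon-carbon distance: the blind forecast of 2.20 Å for C9-C3 at the transition state came out 0.38 Å too short. On the distance from the hydrogen to its new carbon: the forecast of 1.40 Å for C8-H9 came out 0.06 Å too long, which counts as a hit. On the position of the saddle point: the blind forecast that the transition state would be central holds: the transition state is central.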